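How can one saddle point have several barriers, and which of them is "the barrier" of this step?

Let us begin with the drawing: `CCCC1(CCC)C[C:4](=[O+:5][O-:7])C1>>CCCC1(CCC)C[C:4]2(C1)[O:5][O:7]2`. The reactant holds a four-membered carbon ring. C4 is a member of that ring, and a methylene group stands on each side of it. The remaining ring carbon, joined to both methylene groups, bears two propyl groups. Outside the ring, C4 carries O5 through a double bond. O5 has the formal positive charge, and O7, bound to O5, has the formal negative charge. In the product both charges are gone. C4-O7 forms, and C4-O5 drops to a single bond. The product holds a three-membered ring of one carbon and two oxygens beside the four-membered ring. As drawn, from left to right, this step is a closure of a carbonyl oxide to a dioxirane.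

Between these two structures lies one saddle point, and what varies is the way its energy is counted. Each kind of energy answers its own question, and a quoted barrier needs its kind named beside it. Let us put the questions in order. How high is the saddle point in bare electronic energy? Where does it stand once vibrations enter? Does enthalpy move it, and in which direction? What does free energy do, and do the treatment of low modes and the standard state matter?

We need a common footing before any energy appears: unless the sentence names something else, read every energy as electronic energy at ωB97M-V/def2-TZVP on geometries from B3LYP-D3(BJ)/def2-SVP in the gas phase and every barrier as measured from the reactant at its lowest located minimum. Starting from the bare electronic energy, the step has a 17.1 kcal/mol barrier at ωB97M-V/def2-TZVP//B3LYP-D3(BJ)/def2-SVP in the gas phase, in electronic energy, above the reactant at its lowest located minimum.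

Zero-point energy is the vibrational energy that a molecule keeps even in its lowest quantum state, and each minimum and each saddle point has its own amount. With this term included, the step has a 16.2 kcal/mol barrier at ωB97M-V/def2-TZVP//B3LYP-D3(BJ)/def2-SVP in the gas phase, in electronic energy with zero-point energy, above the reactant at its lowest located minimum. Counted as a shift, the barrier, counted from the reactant at its lowest located minimum, moves by 0.9 kcal/mol when electronic energy with zero-point energy takes the place of electronic energy at B3LYP-D3(BJ)/def2-SVP in the gas phase: the two values count as about the same.

Enthalpy is the next kind of energy, and here the step shows a 15.9 kcal/mol barrier at ωB97M-V/def2-TZVP//B3LYP-D3(BJ)/def2-SVP in the gas phase, in enthalpy, above the reactant at its lowest located minimum. Counted as a shift, the barrier, counted from the reactant at its lowest located minimum, falls by 1.2 kcal/mol when enthalpy takes the place of electronic energy at B3LYP-D3(BJ)/def2-SVP in the gas phase.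

Free energy comes next, with a 16.9 kcal/mol barrier at ωB97M-V/def2-TZVP//B3LYP-D3(BJ)/def2-SVP in the gas phase, in free energy (harmonic, 1 atm), above the reactant at its lowest located minimum. Counted as a shift, the barrier, counted from the reactant at its lowest located minimum, moves by 0.2 kcal/mol when free energy (harmonic, 1 atm) takes the place of electronic energy at B3LYP-D3(BJ)/def2-SVP in the gas phase: the two values count as about the same. The treatment of the low modes is the following choice, with a 16.7 kcal/mol barrier at ωB97M-V/def2-TZVP//B3LYP-D3(BJ)/def2-SVP in the gas phase, in free energy (low modes after Grimme, 1 atm), above the reactant at its lowest located minimum.

The standard state is the remaining choice. The harmonic treatment gives a 16.9 kcal/mol barrier at ωB97M-V/def2-TZVP//B3LYP-D3(BJ)/def2-SVP in the gas phase, in free energy (harmonic, 1 M), above the reactant at its lowest located minimum, and the treatment of the low modes gives a 16.7 kcal/mol barrier at ωB97M-V/def2-TZVP//B3LYP-D3(BJ)/def2-SVP in the gas phase, in free energy (low modes after Grimme, 1 M), above the reactant at its lowest located minimum.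

Where does the step lead? The step has a reaction energy of -21.2 kcal/mol at B3LYP-D3(BJ)/def2-SVP in the gas phase, in electronic energy, between the minima at the two ends of the path. The path ends with a reaction energy of -25.0 kcal/mol at ωB97M-V/def2-TZVP//B3LYP-D3(BJ)/def2-SVP in the gas phase, in electronic energy, between the minima at the two ends of the path.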